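The azide `COC(=O)C[N:1]=[N+:6]=[N-:4]` is a chain of three nitrogens. N1 carries a methylene group that leads on to the ester group, N6 stands in the middle with a formal positive charge, and N4 at the far end carries a formal negative charge and no substituent. The alkene `CCC[CH:9]=[CH2:2]` has a propyl group on C9, while C2 is a bare methylene end. Each end of the azide must bond to one alkene carbon, and the alkene can meet the azide in two orientations.

The first path goes by the name substituted carbon at terminal nitrogen and is drawn as `COC(=O)C[N:1]=[N+:6]=[N-:4].CCC[CH:9]=[CH2:2]>>CCC[C@H:9]1[N:4]=[N:6][N:1](CC(=O)OC)[CH2:2]1`. Here N1-C2 forms and N4-C9 forms, giving `CCC[C@@H]1CN(CC(=O)OC)N=N1`. The second path goes by the name substituted carbon at substituted nitrogen and is drawn as `COC(=O)C[N:1]=[N+:6]=[N-:4].CCC[CH:9]=[CH2:2]>>CCC[C@@H:9]1[N:1](CC(=O)OC)[N:6]=[N:4][CH2:2]1`. Here N1-C9 forms and N4-C2 forms, giving `CCC[C@H:9]1[CH2:2][N:4]=[N:6][N:1]1CC(=O)OC`. Each path makes two new bonds, and each product is a five-membered ring containing all three nitrogens. In the same step C2-C9 drops to a single bond and N1-N6 drops to a single bond. The two rings differ in the neighbour of C9: N4 in the first product, and in the second N1, which also bears the methylene of the ester arm.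

Which orientation should be preferred? The forecaster reasoned that the propyl group would raise the filled orbital of the alkene and put its larger lobe on C2. The forecaster assumed that the empty orbital of the azide would have its larger lobe on N4. Pairing these two lobes would bring C2 against N4 and C9 against N1. The forecaster judged that the propyl group beside the methylene on N1 would pull slightly the other way. The forecaster expected that the substituted carbon at substituted nitrogen path would have the lower barrier.

Energies are given in electronic energy at ωB97M-V/def2-TZVP//B3LYP-D3(BJ)/def2-SVP in the gas phase and a barrier is counted from the separated molecules, unless something else is named. The blind forecast that the substituted carbon at substituted nitrogen path would have the lower barrier does not hold: the barrier in electronic energy above the separated molecules at ωB97M-V/def2-TZVP//B3LYP-D3(BJ)/def2-SVP in the gas phase on the substituted carbon at substituted nitrogen path, 18.6 kcal/mol, and that on the substituted carbon at terminal nitrogen path, 18.9 kcal/mol, are about the same.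

How far have the new bonds come at the two transition states? The charges are IAO charges and the bond orders are of Wiberg's kind, in the IAO basis, at B3LYP-D3(BJ)/def2-SVP. With C9 facing N1, N1-C9 has covered 32% of the way to its product bond order at the transition state of the substituted carbon at substituted nitrogen path, and N4-C2 has covered 37% of the way to its product bond order. With C9 facing N4, N1-C2 has covered 33% of the way to its product bond order at the transition state of the substituted carbon at terminal nitrogen path, and N4-C9 has covered 35% of the way to its product bond order. The transition state is early in both paths.

Setting the two saddle points side by side, the barrier in electronic energy above the separated molecules at ωB97M-V/def2-TZVP//B3LYP-D3(BJ)/def2-SVP in the gas phase of the substituted carbon at terminal nitrogen path and that of the substituted carbon at substituted nitrogen path lie 0.3 kcal/mol apart, which counts as about the same. The substituted carbon at substituted nitrogen path and the substituted carbon at terminal nitrogen path lie too close to name a winner.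

The charges at these structures can be read in the same way, beginning with the nitrogen ends. There, the two paths are about the same in the charge on N1 and the charge on N4, all at the transition state. The alkene carbons come next, and the calculation places -0.08 e on C9 at the transition state of the substituted carbon at substituted nitrogen path and -0.30 e on C2. The corresponding atoms in the other orientation carry -0.13 e on C9 at the transition state of the substituted carbon at terminal nitrogen path and -0.25 e on C2.

For the two ring products, the reaction energy in electronic energy between the separate, relaxed molecules of the two sides at ωB97M-V/def2-TZVP//B3LYP-D3(BJ)/def2-SVP in the gas phase on the substituted carbon at substituted nitrogen path, -33.6 kcal/mol, and that on the substituted carbon at terminal nitrogen path, -33.9 kcal/mol, are about the same. As a final check on the gap between the saddle points, the barrier in electronic energy above the separated molecules at B3LYP-D3(BJ)/def2-SVP in the gas phase on the substituted carbon at substituted nitrogen path, 12.2 kcal/mol, and that on the substituted carbon at terminal nitrogen path, 12.6 kcal/mol, are about the same.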